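Look at the two molecules on the board: the azide `Clc1ccccc1[N:2]=[N+:1]=[N-:6]` and the alkyne `COC(=O)C[C:9]#[CH:5]`. Which groups sit at the reacting atoms? N2 carries the chlorophenyl ring, with the chlorine on the ring carbon next to the one bonded to N2. N6 is the terminal nitrogen and carries no group at all, and N1 stands between the two. On the alkyne, C5 bears only its hydrogen, while C9 bears a methylene that leads on to the ester group.

What can these two do? Each end of the azide has to find an end of the alkyne, and you can pair them in two ways. The substituted carbon at terminal nitrogen path is drawn as `Clc1ccccc1[N:2]=[N+:1]=[N-:6].COC(=O)C[C:9]#[CH:5]>>COC(=O)C[c:9]1[n:6][n:1][n:2](-c2ccccc2Cl)[cH:5]1`. Here N2-C5 forms and N6-C9 forms, and the product is `COC(=O)Cc1cn(-c2ccccc2Cl)nn1`. The chlorophenyl nitrogen of that ring stands beside the carbon bearing hydrogen. The substituted carbon at substituted nitrogen path is drawn as `Clc1ccccc1[N:2]=[N+:1]=[N-:6].COC(=O)C[C:9]#[CH:5]>>COC(=O)C[c:9]1[n:2](-c2ccccc2Cl)[n:1][n:6][cH:5]1`. Here N2-C9 forms and N6-C5 forms, and the product is `COC(=O)Cc1cnnn1-c1ccccc1Cl`. The chlorophenyl nitrogen of that ring stands beside the carbon bearing the methylene. Either way, you end with a five-membered ring.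

What would one expect from the structures alone? The forecaster reasoned that the methylene would insulate the ester from the triple bond. The forecaster reasoned that C9 would behave like an ordinary alkyl-substituted alkyne carbon. The forecaster mistook N6 for the nucleophilic end of the azide, which is in fact the substituted nitrogen N2, and expected that C9 would be the electrophilic end of the alkyne. The forecaster reasoned that this match would pair N6 with C9 and N2 with C5. The forecaster expected that the substituted carbon at terminal nitrogen path would have the lower barrier by a narrow margin.

The level is ωB97M-V/def2-TZVP//B3LYP-D3(BJ)/def2-SVP in the gas phase, the energies are given in electronic energy and a barrier is counted from the separated molecules, unless something else is named. The blind forecast that the substituted carbon at terminal nitrogen path would have the lower barrier does not hold: the barrier in electronic energy above the separated molecules at ωB97M-V/def2-TZVP//B3LYP-D3(BJ)/def2-SVP in the gas phase on the substituted carbon at terminal nitrogen path, 17.9 kcal/mol, is higher than that on the substituted carbon at substituted nitrogen path, 14.3 kcal/mol. As for the margin, the blind forecast of 1.5 kcal/mol for the gap by which the substituted carbon at terminal nitrogen path would lie below the other, both barriers taken in electronic energy above the separated molecules at ωB97M-V/def2-TZVP//B3LYP-D3(BJ)/def2-SVP in the gas phase, came out 5.1 kcal/mol too large.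

Now set the two paths side by side. The substituted carbon at substituted nitrogen path is favoured over the substituted carbon at terminal nitrogen path, of the paths computed. In numbers, the barrier in electronic energy above the separated molecules at ωB97M-V/def2-TZVP//B3LYP-D3(BJ)/def2-SVP in the gas phase of the substituted carbon at substituted nitrogen path lies 3.6 kcal/mol below that of the substituted carbon at terminal nitrogen path.

What do the two transition states look like? By bond order is meant the Wiberg bond order in the IAO basis, by charge the IAO charge, at B3LYP-D3(BJ)/def2-SVP. Begin with the forming bonds. N2-C5 at the transition state of the substituted carbon at terminal nitrogen path, 2.19 Å, and N6-C9, 2.16 Å, are about the same. In terms of progress, N6-C9 and N2-C5 are about equally far along at the transition state of the substituted carbon at terminal nitrogen path. Now turn to the rival saddle point. N6-C5 at the transition state of the substituted carbon at substituted nitrogen path, 2.09 Å, is shorter than N2-C9, 2.25 Å. And where do the two saddle points stand along their paths? The transition state is early in both paths.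

What about the terminal nitrogen itself? The charge on N6 at the transition state of the substituted carbon at terminal nitrogen path, -0.15 e, and that at the transition state of the substituted carbon at substituted nitrogen path, -0.13 e, are about the same.

Then look at the two products. The reaction energy in electronic energy between the separate, relaxed molecules of the two sides at ωB97M-V/def2-TZVP//B3LYP-D3(BJ)/def2-SVP in the gas phase on the substituted carbon at terminal nitrogen path, -76.2 kcal/mol, and that on the substituted carbon at substituted nitrogen path, -76.1 kcal/mol, are about the same.

One final view of the barriers comes from the method that produced the geometries: the barrier in electronic energy above the separated molecules at B3LYP-D3(BJ)/def2-SVP in the gas phase on the substituted carbon at terminal nitrogen path, 13.1 kcal/mol, is higher than that on the substituted carbon at substituted nitrogen path, 8.1 kcal/mol.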